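`CN(C)C(=O)c1cccc[c:7]1[N+:8]#[C-:3]`

The reactant carries an isocyano group on the ring carbon C7: N8 is bonded to C7, and the terminal atom C3 is bonded to N8 alone, with a formal positive charge on N8 and a formal negative charge on C3. The ring atom next to C7 in the six-membered ring bears the dimethylamide group. The reaction as drawn is `CN(C)C(=O)c1cccc[c:7]1[N+:8]#[C-:3]>>CN(C)C(=O)c1cccc[c:7]1[C:3]#[N:8]`. As drawn, from left to right, this step is a rearrangement of an isocyanide to a nitrile. Reading the two sides against each other, C7-N8 breaks and C7-C3 forms, while N8 and C3 are joined by a triple bond on both sides. The product has no formal charges, and its cyano group is attached to the ring through C3.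

The saddle point and the minima on both sides were optimised at B3LYP-D3(BJ)/def2-SVP in gas phase. Every other level named here is a single point on those geometries. How high is the barrier, what reaction energy belongs to the step, and how far do these numbers differ from level to level? Energies are given in electronic energy at B3LYP-D3(BJ)/def2-SVP in the gas phase, unless something else is named, and a barrier is counted from the reactant at its lowest located minimum. The calculation gives the step a barrier in electronic energy above the reactant at its lowest located minimum at B3LYP-D3(BJ)/def2-SVP in the gas phase that comes to 42.7 kcal/mol. For the two sides, it has a -19.1 kcal/mol reaction energy in electronic energy between the separate, relaxed molecules of the two sides at B3LYP-D3(BJ)/def2-SVP in the gas phase.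

What happens when the functional is replaced and the basis set stays? The single point at ωB97X-D/def2-SVP gives the step a barrier in electronic energy above the reactant at its lowest located minimum at ωB97X-D/def2-SVP//B3LYP-D3(BJ)/def2-SVP in the gas phase that comes to 42.5 kcal/mol. The two sides are then separated by a -18.7 kcal/mol reaction energy in electronic energy between the separate, relaxed molecules of the two sides at ωB97X-D/def2-SVP//B3LYP-D3(BJ)/def2-SVP in the gas phase. Going from B3LYP-D3(BJ)/def2-SVP to ωB97X-D/def2-SVP//B3LYP-D3(BJ)/def2-SVP, in electronic energy in the gas phase, moves the barrier, counted from the reactant at its lowest located minimum, by 0.2 kcal/mol, which counts as about the same.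

What happens when this functional stays and the basis set is replaced? The step now has a barrier in electronic energy above the reactant at its lowest located minimum at ωB97X-D/6-311+G(d,p)//B3LYP-D3(BJ)/def2-SVP in the gas phase that comes to 38.7 kcal/mol. For the two sides there is a -20.8 kcal/mol reaction energy in electronic energy between the separate, relaxed molecules of the two sides at ωB97X-D/6-311+G(d,p)//B3LYP-D3(BJ)/def2-SVP in the gas phase. Going from B3LYP-D3(BJ)/def2-SVP to ωB97X-D/6-311+G(d,p)//B3LYP-D3(BJ)/def2-SVP, in electronic energy in the gas phase, lowers the barrier, counted from the reactant at its lowest located minimum, by 4.1 kcal/mol.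

Another functional comes next, on a third basis set. The saddle point here stands at a barrier in electronic energy above the reactant at its lowest located minimum at M06-2X/def2-TZVP//B3LYP-D3(BJ)/def2-SVP in the gas phase that comes to 38.7 kcal/mol. The two sides show a -19.2 kcal/mol reaction energy in electronic energy between the separate, relaxed molecules of the two sides at M06-2X/def2-TZVP//B3LYP-D3(BJ)/def2-SVP in the gas phase. Going from B3LYP-D3(BJ)/def2-SVP to M06-2X/def2-TZVP//B3LYP-D3(BJ)/def2-SVP, in electronic energy in the gas phase, lowers the barrier, counted from the reactant at its lowest located minimum, by 4.0 kcal/mol.

One single point remains. Its result for the step is a barrier in electronic energy above the reactant at its lowest located minimum at B3LYP/6-31G(d)//B3LYP-D3(BJ)/def2-SVP in the gas phase that comes to 39.0 kcal/mol. Its result for the two sides is a -21.5 kcal/mol reaction energy in electronic energy between the separate, relaxed molecules of the two sides at B3LYP/6-31G(d)//B3LYP-D3(BJ)/def2-SVP in the gas phase. Going from B3LYP-D3(BJ)/def2-SVP to B3LYP/6-31G(d)//B3LYP-D3(BJ)/def2-SVP, in electronic energy in the gas phase, lowers the barrier, counted from the reactant at its lowest located minimum, by 3.7 kcal/mol.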